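How far along its path does the saddle point of this step lie, and where does the step stand among others of its class?

At the reactant end of the path, before any bond has started to change, the two partners are still separate molecules, each with its drawn bonds intact. The whole step as drawn is `Br[C:4]#[N+:9][O-:1].COC[C:5](C)=[S:3]>>COC[C@:5]1(C)[O:1][N:9]=[C:4](Br)[S:3]1`. As drawn, from left to right, this step is a 1,3-dipolar cycloaddition of a nitrile oxide to a thiocarbonyl group.

The nitrile oxide is `Br[C:4]#[N+:9][O-:1]`, an unbranched chain of atoms. A bromine atom sits on C4, C4 is joined to N9 by a triple bond, and N9 is joined to O1 by a single bond. As drawn, N9 carries a positive formal charge and O1 a negative one. The other partner is `COC[C:5](C)=[S:3]`, in which C5 and S3 share a double bond. C5 bears two further groups: a methyl group and a methoxymethyl group, whose methylene carbon is bonded to C5 and carries the ether oxygen. S3 has no other substituent. None of the reacting atoms bears a hydrogen.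

Two bonds must form, and each joins one partner to the other. C4-S3 forms between the bromine-bearing carbon of the nitrile oxide and the sulfur. O1-C5 forms between the oxygen of the nitrile oxide and the thiocarbonyl carbon. No bond breaks outright. S3-C5 drops to a single bond. C4-N9 is drawn as a triple bond on the left of the scheme and as a double bond on the right.

The product is `COC[C@:5]1(C)[O:1][N:9]=[C:4](Br)[S:3]1`, a five-membered ring that runs C5, O1, N9, C4, S3 and back to C5. S3 now links the two carbons of the ring, and O1 stands between N9 and C5. C4 still bears its bromine atom, and C5 still bears its methyl and methoxymethyl groups. With O1 and S3 added, C5 holds four different substituents and is drawn as a stereocentre. The formal charges on N9 and O1 are gone from the drawn product, which is a neutral ring with one carbon-nitrogen double bond.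

How far a bond has come means the share that it has made of its change in Wiberg bond order between the path's two ends; energies are electronic, at B3LYP-D3(BJ)/def2-SVP, in the gas phase, counted from the complex of the two partners. The step has a barrier of 5.9 kcal/mol and a reaction energy of -39.0 kcal/mol. At the saddle point C4-S3 measures 2.53 Å (bond order 0.22) and O1-C5 measures 2.39 Å (bond order 0.17). On the mean the two forming bonds have come 20% of their way at the saddle point; the 64 steps of its class computed alike show a median of 23%, eight of ten between 18% and 24%: this step lies inside that span. Of these steps the half with a reaction energy of -35.4 kcal/mol or under has its saddle points at a median of 20%, the other half at 24%: in this class the bonds have come less far at the saddle points of the more downhill steps; this step is of the more downhill half. From class to class: of the 154 classes computed alike, the third whose median reaction energies are the most downhill (-108.0 kcal/mol to -35.0 kcal/mol) has its classes' saddle points at a median of 26%, the middle third 39%, the third at the uphill end (-10.0 kcal/mol to +38.3 kcal/mol) 51%; this step's class, at -35.4 kcal/mol, is of the first third; for related steps textbooks know this direction, the more downhill the earlier the saddle point, as the Hammond postulate. In this step's class the bonds have come within 5 points of the class's median in eight of ten or more of the steps: so much to allow for on a next step of the class; less far the more downhill that next step is. With the geometries unchanged, a better level, ωB97M-V/def2-TZVP, gives this step a reaction energy of -48.6 kcal/mol. At ωB97M-V/def2-TZVP the median reaction energy for this step's class would be about -45 kcal/mol in place of -35.4 kcal/mol.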